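What has to happen to the bonds in `C[C:3](C(O)[CH:5]([OH:2])[CH:4]=O)=[O:8]>>C[C:3](C(O)[CH:5]=[O:2])([OH:8])[CH:4]=O`, and how high is the barrier of that step?

What changes in this step is this: a carbon-carbon bond forms, a hydrogen-oxygen bond forms, a carbon-carbon bond breaks, a hydrogen-oxygen bond breaks, a carbon-oxygen single bond becomes a double bond and a carbon-oxygen double bond becomes a single bond; the class of this step holds steps that start from one molecule, taken from two public data sets and computed anew, that share one pattern of such changes with it. The sorting looks at the changing bonds and at which of them share an atom, at nothing beyond in the molecule; the members hold up to 10 non-hydrogen atoms.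

C3-C4 has to form and C4-C5 has to break, and O8-H2 has to form and O2-H2 has to break. C5-O2 rises to a double bond and C3-O8 drops to a single bond. The reactant `C[C:3](=[O:8])C(O)[CH:5]([OH:2])[CH:4]=O` is an open chain of five carbon atoms. C3 is its ketone carbon: it carries a methyl group and the double-bonded O8. C3 is bonded to a carbon with a hydroxyl group of its own, and that carbon is bonded to C5. C5 carries one hydrogen, the hydroxyl group O2-H2 and C4, the carbon of an aldehyde group with its hydrogen and oxygen. In the product `C[C:3]([OH:8])([CH:4]=O)C(O)[CH:5]=[O:2]`, C3 carries that aldehyde group through the new C3-C4 bond and the new hydroxyl group O8-H2, and C5 is an aldehyde carbon with O2 as its oxygen. The reacting atoms C3, C4, C5, O2, H2 and O8 form a ring of six atoms at the saddle point.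

Measured from the minimum at the reactant end of the path, the two barriers share one level, B3LYP-D3(BJ)/def2-SVP in the gas phase, which also gave geometries and harmonic frequencies; in this class one molecule passes through the saddle point. Vibrations keep half a quantum each even at absolute zero: the zero-point energy; its change on the way to the saddle point goes into the barrier. This step's barrier goes from 56.2 kcal/mol in electronic energy to 52.7 kcal/mol with zero-point energy: by -3.5 kcal/mol. 162 steps of the class are counted: their median correction is -3.3 kcal/mol, and four of five run from -4.6 kcal/mol to -2.2 kcal/mol; this step's correction lies inside that range. For a further step of the class: its electronic barrier less 3.3 kcal/mol, margin 1.3 kcal/mol: enough in at least four of five counted steps. The rule's answer for this step is 52.9 kcal/mol, the calculated barrier 52.7 kcal/mol; they part by 0.2 kcal/mol: inside the margin.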